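`C=CC[N+:8](=[CH2:4])[O-:9].C/[CH:5]=[CH:7]/C(F)(F)F`

An allyl group on N8, a methyl group on C5 and a trifluoromethyl group on C7 sit at or beside the reacting atoms of `C=CC[N+:8](=[CH2:4])[O-:9].C/[CH:5]=[CH:7]/C(F)(F)F>>C=CC[N:8]1[CH2:4][C@@H:7](C(F)(F)F)[C@H:5](C)[O:9]1`. As drawn, from left to right, this step is a 1,3-dipolar cycloaddition of a nitrone to an alkene. In the nitrone `C=CC[N+:8](=[CH2:4])[O-:9]`, N8 carries the formal positive charge and is double-bonded to the methylene carbon C4; it is also singly bonded to O9, which carries the formal negative charge. In the alkene `C/[CH:5]=[CH:7]/C(F)(F)F`, C5 and C7 are joined by the double bond, each bears one hydrogen, and the methyl and trifluoromethyl groups stand trans across that bond as drawn. C4-C7 forms between the methylene carbon and the carbon bearing the trifluoromethyl group, and O9-C5 forms between the nitrone oxygen and the carbon bearing the methyl group. C4-N8 drops to a single bond, and C7-C5 drops to a single bond. The product contains a five-membered ring that runs through N8, C4, C7, C5 and O9, with no formal charge on N8 or O9. The saddle point has a ring of five reacting atoms and is endo, with methyl as the reference group. Every barrier here is an electronic energy at B3LYP-D3(BJ)/def2-SVP; every structure stays as optimised in the gas phase; a solvent model changes the energy alone; every barrier is taken from the separated molecules. This step has a barrier of 6.0 kcal/mol in the gas phase and one of 7.5 kcal/mol in a conductor-like polarizable continuum model of toluene, a shift of +1.5 kcal/mol with the change of medium. Across the 489 steps counted in this class, the median shift of the barrier is +1.6 kcal/mol; eight of ten lie between +0.9 kcal/mol and +2.4 kcal/mol; this step is one of the counted; it lies within that span. Should a further step of the class come up, the estimate of the barrier in the conductor-like model of toluene is the value in the gas phase plus 1.6 kcal/mol, in most cases within 0.8 kcal/mol, the span's greatest distance from the median; such a margin leaves the continuum model's own error aside. For the step at hand, 6.0 kcal/mol plus 1.6 kcal/mol gives 7.6 kcal/mol, and the calculation in the conductor-like model of toluene has 7.5 kcal/mol; the two lie 0.1 kcal/mol apart, inside the margin; without the 1.6 kcal/mol of the rule the gap is 1.5 kcal/mol.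

How often such an estimate holds was counted on some computed cases of the class; for further cases it may hold less often.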